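`CC(C)C[C:5](=[CH2:7])[CH2:6][S@@+:4](C)[CH2-:9]>>CC(C)C[C:5]([CH2:7][CH2:9][S:4]C)=[CH2:6]`

`COc1cccc([C:5](=[CH2:7])[CH2:6][S@+:4](C)[CH2-:9])c1>>COc1cccc([C:5]([CH2:7][CH2:9][S:4]C)=[CH2:6])c1`

The two reactions shown share their class: either one, taken from left to right as drawn, is a [2,3]-sigmatropic rearrangement of an allylic sulfonium or ammonium ylide.

The isobutyl member and the 3-methoxyphenyl member share five labelled atoms, S4, C5, C6, C7 and C9, and the same bond changes among them. On the left-hand side of each member stands an allylic sulfonium ylide: S4 carries the formal positive charge and is bonded to a methyl group, to C6 and to C9, and C9 carries the formal negative charge; C6 is bonded to C5, and C5 is doubly bonded to C7. On the right-hand side of each member stands a neutral thioether with a terminal double bond: S4 is bonded to its methyl group and to C9, C9 to C7, C7 to C5, and C5 is doubly bonded to C6. The new bond on the right-hand side is C7-C9, and C6-S4 is lost. C5-C6 rises to a double bond, and C7-C5 drops to a single bond. The one group that is changed stands on C5 on both sides, directly on an atom whose bonds change. In the isobutyl member it is an isobutyl group, joined to C5 through its methylene carbon; in the 3-methoxyphenyl member it is a 3-methoxyphenyl ring, joined to C5 through a ring carbon, with the methoxy group on the ring carbon meta to it.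

The same structures, those optimised at B3LYP-D3(BJ)/def2-SVP, are used at both levels; both reaction energies are defined alike: the difference between the reactant and the product, each at its lowest located minimum, with the left-hand side subtracted; a difference of 1.0 kcal/mol or less is too close to call; above that, the lower reaction energy is the more negative or less positive one; only the level changes; the reaction energies stay electronic and in the gas phase.

The reaction energies at B3LYP/def2-SVP are -57.2 kcal/mol (the isobutyl member) and -56.1 kcal/mol (the 3-methoxyphenyl member); the difference comes to 1.1 kcal/mol, and the lower value belongs to the isobutyl member.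

At B3LYP-D3(BJ)/def2-SVP the reaction energy of the isobutyl member is -55.5 kcal/mol and that of the 3-methoxyphenyl member -55.1 kcal/mol; with a difference of 0.4 kcal/mol no lower member is named.

On paper, the 3-methoxyphenyl member's reaction forwards and the isobutyl member's backwards add up to an exchange, whose energy is the 3-methoxyphenyl member's reaction energy less the isobutyl member's.

The isobutyl member's reaction energy shifts by +1.7 kcal/mol between B3LYP/def2-SVP and B3LYP-D3(BJ)/def2-SVP; the 3-methoxyphenyl member's shifts by +1.0 kcal/mol; that takes the difference from +1.1 kcal/mol to +0.4 kcal/mol: a change of 0.7 kcal/mol.

From 41 reactions of this class 32 pairs were formed and counted: 0.7 kcal/mol is the median size of a difference's change, 1.1 kcal/mol that of a reaction energy's shift; in eight pairs out of ten the change is 1.2 kcal/mol or less; ranking is possible at B3LYP/def2-SVP for 16 pairs: at B3LYP-D3(BJ)/def2-SVP the ranking comes out the same in 10, opposite in none, too close to call in 6; this pair was itself counted for the class.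

If a further pair from the class is to be judged, take the difference at B3LYP-D3(BJ)/def2-SVP to be its value at B3LYP/def2-SVP: within 1.2 kcal/mol of that value eight times out of ten; the lower member stays the lower in 10 of 16 pairs that can be ranked; a difference changes by 0.7 kcal/mol in the median, a reaction energy on its own shifts by 1.1 kcal/mol: more, though not twice as much; agreement between the two settings is counted; the accuracy of either level is a separate matter.

For this pair the rule is off by 0.7 kcal/mol, a miss within the 1.2 kcal/mol that covers eight pairs in ten; at B3LYP/def2-SVP the lower reaction energy belongs to the isobutyl member; at B3LYP-D3(BJ)/def2-SVP the call is too close.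

How often such an estimate holds was counted on some computed cases of the class; for further cases it may hold less often.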